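`CN(C)C(=O)c1cccc(-[n:7]2[n:9][n:6][c:3](C)[n:4]2)c1`

A methyl group sits on C3 and a substituted benzene ring sits on N7 in the reaction `CN(C)C(=O)c1cccc(-[n:7]2[n:9][n:6][c:3](C)[n:4]2)c1>>CN(C)C(=O)c1cccc([N-:7][N+:4]#[C:3]C)c1.[N:6]#[N:9]`. As drawn, from left to right, this step is a loss of dinitrogen from a 2,5-disubstituted tetrazole to a nitrile imine. The reactant `CN(C)C(=O)c1cccc(-[n:7]2[n:9][n:6][c:3](C)[n:4]2)c1` carries a five-membered ring of four nitrogen atoms and one carbon atom. The ring atoms stand in the sequence N7, N9, N6, C3, N4, with N4 bonded back to N7. C3 is the one ring carbon, and its methyl group is its sole substituent outside the ring. N7 bears the benzene ring directly, through a carbon-nitrogen bond. N9, N6 and N4 carry no substituent at all. N4 lies between the two substituted ring atoms, while N9 and N6 form the adjacent pair on the other path round the ring. On the benzene ring, a dimethylamide group stands meta to N7: a carbonyl carbon attached to the ring, and an amide nitrogen bearing two methyl groups. That group lies outside the set of reacting atoms, and its bonds stay as drawn. Two bonds break: C3-N6 and N7-N9. These two bonds tie the pair N9 and N6 to the rest of the ring, and with both gone that pair leaves as `[N:6]#[N:9]`, where N9-N6 is drawn as a triple bond. The ring is gone from the organic product `CN(C)C(=O)c1cccc([N-:7][N+:4]#[C:3]C)c1`, an open chain in which N7 and N4 stay bonded and C3-N4 is drawn as a triple bond. N4 bears a formal positive charge, N7 bears a formal negative charge and the aryl group, and C3 keeps its methyl group. Both barriers are electronic energies in the gas phase, counted from the reactant at its lowest located minimum, on geometries from B3LYP-D3(BJ)/def2-SVP. +1.4 kcal/mol: by so much this step's barrier moves from M06-2X/def2-TZVP, 44.9 kcal/mol, to ωB97M-V/def2-TZVP, 46.3 kcal/mol. Among the 125 steps of its class computed alike the median move is +1.2 kcal/mol; between +0.7 kcal/mol and +1.9 kcal/mol lie eight of ten: this step lies inside that span. For a next step of this class computed alike: add the class's median to the barrier at M06-2X/def2-TZVP and allow for 0.7 kcal/mol: so near the sum came to the barrier at ωB97M-V/def2-TZVP in eight of ten or more of these steps. For this step too the sum came within the allowance: 46.1 kcal/mol, 0.2 kcal/mol from its barrier at ωB97M-V/def2-TZVP.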